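How far along its path does the saddle point of this step lie, and does the step go with the others of its class?

Let us begin with what the drawing puts on and beside the reacting atoms: `C[C:3]#[N+:6][N-:5]/[CH:4]=[N:2]/C(F)F>>C[c:3]1[n:6][n:5][cH:4][n:2]1C(F)F`. C3 carries a methyl group and is joined to N6 by a triple bond. N2 carries a difluoromethyl group, a carbon with two fluorines and one hydrogen, and it is joined to C4 by a double bond. C4 bears one hydrogen. Between these atoms sit N6 and N5, and neither of them bears a group; N6 has a formal plus charge and N5 a formal minus charge. Read from one end, the reactant is an open chain of five atoms, C3, N6, N5, C4 and N2, with a methyl group at one terminus and a difluoromethyl group at the other.

As drawn, from left to right, this step is a ring closure of an N-imidoyl nitrile imine to a 4H-1,2,4-triazole.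

Now take the drawing bond by bond. The two ends of the chain, C3 and N2, are the atoms that meet: C3-N2 forms, so a ring closes. That is the one new bond of the step, and the drawing shows no bond that breaks. The rest of the change lies in the bonds of the chain. C3-N6 is triple in the reactant; when the ring of the product is written out with alternating single and double bonds, C3-N6 drops to a double bond. C4-N2 drops to a single bond. N5-C4, single in the reactant, rises to a double bond.

The product carries the same groups on the same atoms: the methyl group on C3, the difluoromethyl group on N2, the hydrogen on C4. N2 is now bonded to C3, to C4 and to the carbon of the difluoromethyl group, while N5 and N6 still bear no group. The formal charges of the reactant are absent from the product as drawn. The product holds a five-membered ring of three nitrogen atoms and two carbon atoms. Of all these bonds, C3-N2 is the one drawn as new, and it is the bond whose progress your question is about.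

How far a bond has come means the share that it has made of its change in Wiberg bond order between the path's two ends; energies are electronic, at B3LYP-D3(BJ)/def2-SVP, in the gas phase, counted from the minimum at the reactant end of the path. The step has a barrier of 6.6 kcal/mol and a reaction energy of -45.0 kcal/mol. The saddle point has C3-N2 at 2.41 Å (bond order 0.19). At the saddle point the forming bond has come 12% of its way; its class, 39 steps computed alike, has a median of 11%, with eight of ten from 10% to 12%: this step lies at the upper edge of that span, within a point of its end. Of these steps the half with a reaction energy of -50.8 kcal/mol or under has its saddle points at a median of 11%, the other half at 11%: within a point of each other: in this class the two halves do not part; this step is of the less downhill half. Taken class by class, 167 classes computed alike: the classes' saddle points lie at a median of 26% in the third with the most downhill median reaction energies (-107.9 kcal/mol to -35.0 kcal/mol), 39% in the middle third, 51% in the third at the uphill end (-7.8 kcal/mol to +38.4 kcal/mol); this step's class, at -50.8 kcal/mol, belongs to the first third; for related steps textbooks know this direction, the more downhill the earlier the saddle point, as the Hammond postulate. Eight of ten or more of the steps of this step's class keep within one point of its median; allow for as much on a next step of the class.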